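Question: for the rearrangement `CC(=O)[c:9]1[c:8]([O:2][CH2:7][CH:1]=[CH2:3])cc[cH:5][cH:6]1>>CC(=O)[C@@:9]1([CH2:3][CH:1]=[CH2:7])[C:8](=[O:2])C=C[CH:5]=[CH:6]1`, what does "the barrier" amount to once its kind of energy, level of theory and medium are named?

Start from the structures as drawn. In `[CH2:3]=[CH:1][CH2:7][O:2][c:8]1cc[cH:5][cH:6][c:9]1C(C)=O` the ring carbon C8 carries the ether oxygen O2, which is bonded to the methylene carbon C7 of an allyl group; C7 is joined to C1, and C1 to the terminal carbon C3. The neighbouring ring carbon C9 bears an acetyl group. In the step, C9-C3 forms and O2-C7 breaks. C8-O2 rises to a double bond, C7-C1 rises to a double bond, and C1-C3 drops to a single bond. The product `[CH2:7]=[CH:1][CH2:3][C@@:9]1(C(C)=O)[CH:6]=[CH:5]C=C[C:8]1=[O:2]` has C9 bonded to four carbon atoms, among them those of the allyl and acetyl groups. Six of the labelled atoms form the ring at the transition state, which has the chair shape.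

The forecaster reasoned that the new bond would have to be made at a ring position that already carries a substituent. It reasoned that the acetyl group would lose its conjugation with the ring as C9 pyramidalizes. The forecaster argued that the product would gain a carbonyl bond and a carbon-carbon bond but would pay with the stabilization of the benzene ring. It expected this price to stay unrecovered within the step, so the reaction energy should come out slightly positive. For the barrier, the forecaster thought that the acetyl group would do nothing to help the reorganizing bonds, so the value should lie somewhat above that of an unsubstituted allyl aryl ether.

A convention comes before any energy: the level is ωB97M-V/def2-TZVP//B3LYP-D3(BJ)/def2-SVP in the gas phase and the energies are given in electronic energy, unless something else is named; a barrier is counted from the reactant at its lowest located minimum. On that footing the saddle point has a barrier of 37.0 kcal/mol in electronic energy above the reactant at its lowest located minimum at ωB97M-V/def2-TZVP//B3LYP-D3(BJ)/def2-SVP in the gas phase. On the height of the climb, the blind forecast of 33.0 kcal/mol for the barrier in electronic energy above the reactant at its lowest located minimum at ωB97M-V/def2-TZVP//B3LYP-D3(BJ)/def2-SVP in the gas phase lies 4.0 kcal/mol under the calculated value. The blind forecast of 2.0 kcal/mol for the reaction energy in electronic energy between the separate, relaxed molecules of the two sides at ωB97M-V/def2-TZVP//B3LYP-D3(BJ)/def2-SVP in the gas phase lies 8.7 kcal/mol under the calculated value.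

Now the kind of energy. With vibrations included, going from electronic energy to electronic energy with zero-point energy at B3LYP-D3(BJ)/def2-SVP in the gas phase lowers the barrier, counted from the reactant at its lowest located minimum, by 1.8 kcal/mol. One step onward, going from electronic energy to enthalpy at B3LYP-D3(BJ)/def2-SVP in the gas phase lowers the barrier, counted from the reactant at its lowest located minimum, by 2.0 kcal/mol.

The free energy of activation is the difference in free energy between the transition state and the reactant. For this step the calculation finds a barrier of 36.6 kcal/mol in free energy (harmonic, 1 atm) above the reactant at its lowest located minimum at ωB97M-V/def2-TZVP//B3LYP-D3(BJ)/def2-SVP in the gas phase. When the low modes are treated separately, the result is a barrier of 35.8 kcal/mol in free energy (low modes after Grimme, 1 atm) above the reactant at its lowest located minimum at ωB97M-V/def2-TZVP//B3LYP-D3(BJ)/def2-SVP in the gas phase. Changing the standard state leaves a barrier of 36.6 kcal/mol in free energy (harmonic, 1 M) above the reactant at its lowest located minimum at ωB97M-V/def2-TZVP//B3LYP-D3(BJ)/def2-SVP in the gas phase.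

Next the level of theory: with the saddle point and the minima on both sides kept as optimised at B3LYP-D3(BJ)/def2-SVP, the barrier in electronic energy above the reactant at its lowest located minimum in the gas phase comes to 31.9 kcal/mol at B3LYP-D3(BJ)/def2-SVP, 35.9 kcal/mol at B3LYP/6-31G(d), 39.0 kcal/mol at M06-2X/6-31G(d), 38.3 kcal/mol at M06-2X/def2-TZVP and 37.0 kcal/mol at ωB97M-V/def2-TZVP. Against the geometry's own level, set against B3LYP-D3(BJ)/def2-SVP, M06-2X/def2-TZVP//B3LYP-D3(BJ)/def2-SVP raises the barrier, counted from the reactant at its lowest located minimum, by 6.4 kcal/mol, both in electronic energy in the gas phase.

The medium remains. For the nonpolar solvent model, going from the gas phase to the SMD (solvation model based on density) continuum model of toluene at B3LYP-D3(BJ)/def2-SVP, in electronic energy, moves the barrier, counted from the reactant at its lowest located minimum, by 0.2 kcal/mol, which counts as about the same. For the polar one, going from the gas phase to the SMD (solvation model based on density) continuum model of acetonitrile at B3LYP-D3(BJ)/def2-SVP, in electronic energy, moves the barrier, counted from the reactant at its lowest located minimum, by 0.0 kcal/mol, which counts as about the same.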